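A: Start with what the forecaster could see: the structures, the bonds that change, the level, the medium and the question. It could see no number of the calculation.

B: Then put the drawing on the table first.

A: Here is the step: `CC(C)/[CH:9]=[CH:4]/[CH2:6][N+:1](C)(C)[O-:7]>>CC(C)[C@H:9]([CH:4]=[CH2:6])[O:7][N:1](C)C`.

B: What kind of step is that?

A: As drawn, from left to right, this step is a [2,3]-Meisenheimer rearrangement of an allylic amine oxide.

B: Read the drawing for me, atom by atom.

A: On the left, N1 carries two methyl groups, the oxygen O7 and the methylene carbon C6. N1 bears the formal positive charge and O7 the formal negative one. C6 is joined to C4, and C4 is double-bonded to C9, which carries the isopropyl group. On the right, C9-O7 is a new bond and C6-N1 is lost. C4-C6 gains double-bond character, C9-C4 drops to a single bond, and both formal charges are gone. C6 is now a methylene end, and C9 is drawn as a stereocentre.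

B: What did the forecaster make of the overall change?

A: The forecaster reasoned that a zwitterionic starting material would become a neutral product. It judged the rearrangement to be strongly exergonic. The forecaster concluded that such a step should have an early transition state resembling the reactant.

B: And the two bonds on the drawing?

A: The forecaster reasoned that the isopropyl group on C9 would push the forming contact to a longer distance than an unsubstituted end would allow. The forecaster argued that a bond from a primary carbon to a positively charged nitrogen would be inherently weakened, and that C6-N1 would be clearly stretched. It expected the unfinished C9-O7 to sit a little longer than C6-N1.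

B: What about the height of the barrier?

A: The forecaster reasoned that the anionic oxygen would be a strong nucleophile toward the allyl end. That should ease the barrier.

B: Now the calculation. Which convention do we use for the energies?

A: Unless the sentence names something else, read every energy as free energy (harmonic, 1 M) at ωB97M-V/def2-TZVP on geometries from B3LYP-D3(BJ)/def2-SVP in the gas phase and every barrier as measured from the reactant at its lowest located minimum.

B: How high is the climb, then, across the functionals?

A: On the geometries optimised at B3LYP-D3(BJ)/def2-SVP, the saddle point's and those of the minima on both sides, the barrier in free energy (harmonic, 1 M) above the reactant at its lowest located minimum in the gas phase comes to 9.4 kcal/mol at B3LYP-D3(BJ)/def2-SVP, 13.4 kcal/mol at B3LYP-D3(BJ)/def2-TZVP, 12.4 kcal/mol at PBE0-D3(BJ)/def2-SVP, 20.0 kcal/mol at ωB97X-D/def2-TZVP and 20.6 kcal/mol at ωB97M-V/def2-TZVP. The blind forecast of 22.0 kcal/mol for the barrier in free energy (harmonic, 1 M) above the reactant at its lowest located minimum at ωB97M-V/def2-TZVP//B3LYP-D3(BJ)/def2-SVP in the gas phase proved 1.4 kcal/mol too high, which counts as a hit.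

B: What lies at the far side of the path?

A: The step as a whole comes with a -13.8 kcal/mol reaction energy at ωB97M-V/def2-TZVP//B3LYP-D3(BJ)/def2-SVP in the gas phase, in free energy (harmonic, 1 M), between the reactant and the product, each at its lowest located minimum.

B: Is the saddle point a proper one, and what moves in it?

A: The optimised structure has a single imaginary frequency of 151i cm-1. Of the stretching of the two forming and breaking bonds in the imaginary mode, C9-O7 makes up 49%.

B: Take the forming bond next. Where does it stand?

A: The calculation has C9-O7 measuring 1.43 Å at the product end of the path, and C9-O7 measuring 2.18 Å at the transition state. The forecast of 2.20 Å for C9-O7 proved 0.02 Å too long, which counts as a hit.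

B: And the bond that breaks?

A: The path opens with C6-N1 measuring 1.55 Å at the reactant end of the path, and the saddle point has C6-N1 measuring 2.14 Å at the transition state. The forecast of 2.05 Å for C6-N1 proved 0.09 Å too short, which counts as a hit.

B: Lengths are one measure. What do the charges on the two heteroatoms do?

A: Bond orders are Wiberg bond orders in the IAO basis and charges are IAO charges, at B3LYP-D3(BJ)/def2-SVP. For the oxygen, the computed values are -0.71 e on O7 at the reactant end of the path and -0.49 e on O7 at the transition state. For the nitrogen, they are 0.29 e on N1 at the reactant end of the path and 0.16 e on N1 at the transition state.

B: And the bond orders across the allyl unit?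

A: The transition state has C9-O7 with a bond order of 0.30 and C6-N1 with a bond order of 0.35. Within the allyl unit it has C4-C6 with a bond order of 1.43 and C9-C4 with a bond order of 1.50.

B: How far along the path does that put each of the two main bonds?

A: C9-O7 has made 30% of its change in bond order, and C6-N1 has made 59% of its change in bond order. The two forming and breaking bonds have made 45% of their change in bond order on average. The blind forecast that the transition state would be early does not hold: the transition state is central.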